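Question: how does exchanging one group on nitrogen alter the barrier and the transition state of the step `C1C[C:8]([CH-:9][N+:4](C2CC2)=[CH2:10])=[C:6]([CH3:5])C1>>C1C/[C:8](=[CH:9]/[N:4](C2CC2)[CH3:10])[C:6](=[CH2:5])C1` and of its counterpart `c1coc([N+:4](=[CH2:10])[CH-:9][C:8]2=[C:6]([CH3:5])CCC2)c1>>c1coc([N:4]([CH3:10])/[CH:9]=[C:8]2/CCC[C:6]2=[CH2:5])c1`?

As drawn, N4 in both reactants carries the methylene end C10 and is joined to C9, which sits on the ring atom C8. C8 is doubly bonded to its ring neighbour C6, and C6 bears the methyl carbon C5. The two reactants, `[CH2:10]=[N+:4]([CH-:9][C:8]1=[C:6]([CH3:5])CCC1)C1CC1` and `[CH2:10]=[N+:4]([CH-:9][C:8]1=[C:6]([CH3:5])CCC1)c1ccco1`, differ only in the remaining group on N4: cyclopropyl in one, 2-furyl in the other. H5 passes from C5 to C10: H5-C10 forms and H5-C5 breaks. In the same step C5-C6 rises to a double bond, C8-C9 rises to a double bond, C6-C8 drops to a single bond and N4-C10 drops to a single bond. The exchanged group sits on N4, an atom next to C10, which gains H5, while C5, which loses H5, stands at the other end of the chain.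

How high is the barrier in each member, and what becomes of the two bonds to H5 at the transition state? Unless something else is named, barriers are counted from the reactant at its lowest located minimum and given in electronic energy, in the gas phase, at ωB97M-V/def2-TZVP//B3LYP-D3(BJ)/def2-SVP. For the exchange itself, going from the cyclopropyl member to the 2-furyl member lowers the barrier in electronic energy above the reactant at its lowest located minimum at ωB97M-V/def2-TZVP//B3LYP-D3(BJ)/def2-SVP in the gas phase by 2.8 kcal/mol, from 7.7 kcal/mol to 4.9 kcal/mol.

Next come the two saddle points, one member beside the other. By bond order is meant the Wiberg bond order in the IAO basis, by charge the IAO charge, at B3LYP-D3(BJ)/def2-SVP. The exchanged group stands beside C10. The bond to ask about next is H5-C10. H5-C10 at the transition state of the cyclopropyl member, 1.51 Å, is shorter than that bond at the transition state of the 2-furyl member, 1.58 Å. At the other end of the chain, H5-C5 at the transition state of the cyclopropyl member, 1.29 Å, is longer than that bond at the transition state of the 2-furyl member, 1.24 Å. Which of the two bonds to H5 has come further within each member? H5-C5 and H5-C10 are about equally far along at the transition state of the cyclopropyl member, and H5-C5 and H5-C10 are about equally far along at the transition state of the 2-furyl member. Along the path, the transition state is early in both members. What charges sit on H5, C5 and C10? The two members are about the same in the charge on H5, the charge on C5 and the charge on C10, all at the transition state.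

Where does the step end? The reaction energy in electronic energy between the reactant and the product, each at its lowest located minimum at ωB97M-V/def2-TZVP//B3LYP-D3(BJ)/def2-SVP in the gas phase for the cyclopropyl member, -27.1 kcal/mol, is higher than that for the 2-furyl member, -32.4 kcal/mol.

Does the H5-C10 distance at the transition state go along with the barrier in this pair?

In this pair the lower barrier in electronic energy above the reactant at its lowest located minimum at ωB97M-V/def2-TZVP//B3LYP-D3(BJ)/def2-SVP in the gas phase goes with the longer H5-C10 distance at the transition state.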